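`c1coc([C:1](/[CH:5]=[CH:3]\[CH:8]=[CH2:4])=[CH2:7])c1`

One bond has to be made: C4-C7 forms, joining the two methylene ends of the open triene `c1coc([C:1](/[CH:5]=[CH:3]\[CH:8]=[CH2:4])=[CH2:7])c1`. No bond breaks outright. The remaining changes are shifts of bond order along the chain that links the two ends. C4-C8 drops to a single bond, C8-C3 rises to a double bond, C3-C5 drops to a single bond, C5-C1 rises to a double bond, and C1-C7 drops to a single bond. The furyl group stands on C1 and keeps its place throughout; its own ring atoms take no part in the list of changing bonds. The product `c1coc([C:1]2=[CH:5][CH:3]=[CH:8][CH2:4][CH2:7]2)c1` is a cyclohexadiene whose six-membered ring holds C1, C5, C3, C8, C4 and C7, with C4 and C7 now as neighbouring saturated carbons. The central double bond of the reactant is drawn with C1 and C8 on the same side, so the two termini are able to meet.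

The saddle point and the minima on both sides of it were optimised at B3LYP-D3(BJ)/def2-SVP in the gas phase. Every other level discussed here is a single point on those structures. Two questions are then open. How high is the barrier of this ring closure? And by how much does that number differ when the same structures are evaluated at another level? On the convention for the energies, what follows is electronic energy at B3LYP-D3(BJ)/def2-SVP in the gas phase wherever nothing else is named, with each barrier counted from the reactant at its lowest located minimum.

The shifts are taken before the absolute values, starting with the level that keeps the basis set of the optimisation. For this saddle point, going from B3LYP-D3(BJ)/def2-SVP to ωB97X-D/def2-SVP//B3LYP-D3(BJ)/def2-SVP, in electronic energy in the gas phase, raises the barrier, counted from the reactant at its lowest located minimum, by 2.6 kcal/mol. With the basis set exchanged as well, going from B3LYP-D3(BJ)/def2-SVP to ωB97X-D/6-311+G(d,p)//B3LYP-D3(BJ)/def2-SVP, in electronic energy in the gas phase, raises the barrier, counted from the reactant at its lowest located minimum, by 3.4 kcal/mol. For the remaining level, going from B3LYP-D3(BJ)/def2-SVP to M06-2X/6-311+G(d,p)//B3LYP-D3(BJ)/def2-SVP, in electronic energy in the gas phase, raises the barrier, counted from the reactant at its lowest located minimum, by 3.1 kcal/mol. These three statements concern this one ring closure and these levels only; nothing in them ranks one level above another.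

The barriers themselves come next, in the same order. The geometry's own level yields a barrier in electronic energy above the reactant at its lowest located minimum at B3LYP-D3(BJ)/def2-SVP in the gas phase that comes to 23.8 kcal/mol. The single point with the same basis set has a barrier in electronic energy above the reactant at its lowest located minimum at ωB97X-D/def2-SVP//B3LYP-D3(BJ)/def2-SVP in the gas phase that comes to 26.4 kcal/mol. Next stands a barrier in electronic energy above the reactant at its lowest located minimum at ωB97X-D/6-311+G(d,p)//B3LYP-D3(BJ)/def2-SVP in the gas phase that comes to 27.2 kcal/mol. The series closes with a barrier in electronic energy above the reactant at its lowest located minimum at M06-2X/6-311+G(d,p)//B3LYP-D3(BJ)/def2-SVP in the gas phase that comes to 26.8 kcal/mol.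

What does the closure return once C4-C7 is in place? At the level of the optimisation the calculation finds a -23.1 kcal/mol reaction energy in electronic energy between the separate, relaxed molecules of the two sides at B3LYP-D3(BJ)/def2-SVP in the gas phase. The first single point has a -26.8 kcal/mol reaction energy in electronic energy between the separate, relaxed molecules of the two sides at ωB97X-D/def2-SVP//B3LYP-D3(BJ)/def2-SVP in the gas phase. Then comes a -23.8 kcal/mol reaction energy in electronic energy between the separate, relaxed molecules of the two sides at ωB97X-D/6-311+G(d,p)//B3LYP-D3(BJ)/def2-SVP in the gas phase. The last entry is a -22.8 kcal/mol reaction energy in electronic energy between the separate, relaxed molecules of the two sides at M06-2X/6-311+G(d,p)//B3LYP-D3(BJ)/def2-SVP in the gas phase.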